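Which groups sit on the reacting atoms of `COC(=O)c1ccc([S@:5]([CH2:6][CH:3]=[CH2:4])=[O:9])cc1>>COC(=O)c1ccc([S:5][O:9][CH2:4][CH:3]=[CH2:6])cc1`? Sulfur S5 carries the oxygen O9, drawn with a double bond, a benzene ring and the allyl chain, which it holds through the methylene carbon C6. The benzene ring has a methyl ester para to S5. Sulfur S5 is drawn with a defined configuration. Along the chain, C6 is bonded to C3, a carbon with one hydrogen, and C3 is double-bonded to the methylene end C4.

As drawn, from left to right, this step is a [2,3]-sigmatropic rearrangement of an allylic sulfoxide or selenoxide (the Mislow-Evans type).

Which bonds change, and between which atoms? C4-O9 forms, and C6-S5 breaks. C3-C6 rises to a double bond. C4-C3 drops to a single bond, and S5-O9 drops to a single bond as well.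

What does the product look like? It is the sulfenate ester `[CH2:6]=[CH:3][CH2:4][O:9][S:5]c1ccc(C(=O)OC)cc1`. Sulfur S5 now has two neighbours, the benzene ring and O9, and the drawing gives it no configuration. Oxygen O9 links S5 to the allyl chain through C4, so the carbon that was the methylene end in the sulfoxide is now the one bonded to a heteroatom, while C6 has become the methylene end.

What shape do the reacting atoms take on the way? At the saddle point S5, C6, C3, C4 and O9 form a ring of five atoms.

Barriers are told in electronic energy, at B3LYP-D3(BJ)/def2-SVP; every structure stays as optimised in the gas phase; a solvent model changes the energy alone; as its zero a barrier has the reactant at its lowest located minimum. In the gas phase this step's barrier is 10.9 kcal/mol; in a conductor-like polarizable continuum model of acetonitrile it is 13.5 kcal/mol, and the shift is +2.6 kcal/mol. Among the steps counted for the class, 157 in all, this change of medium moves the barrier by +2.8 kcal/mol in the median; +1.9 kcal/mol to +3.4 kcal/mol covers eight of ten steps; this step, itself counted, lies within that span. With a further step of the class in view, its barrier in the gas phase plus 2.8 kcal/mol stands for the one in the conductor-like model of acetonitrile, plus or minus 0.9 kcal/mol, the farthest that the span runs from its median; the margin speaks of the shift alone and leaves open whether the continuum model is right. Worked through for this step, 10.9 kcal/mol plus 2.8 kcal/mol equals 13.7 kcal/mol, while the conductor-like model of acetonitrile gives 13.5 kcal/mol, so that 0.2 kcal/mol lies between the two, inside the margin; without the 2.8 kcal/mol of the rule the gap is 2.6 kcal/mol. On the same geometries the more reliable ωB97M-V/def2-TZVP gives this step a gas-phase barrier of 23.9 kcal/mol.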